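On seeing `[CH2:7]=[S+:9][O-:6].COC(=O)[C:1]#[C:3]c1ccccc1>>COC(=O)[C:1]1=[C:3](c2ccccc2)[O:6][S:9][CH2:7]1`, the forecaster thought of a dipole with two ends, C7 and O6, spanning S9. The step drawn here, read from left to right, is a 1,3-dipolar cycloaddition of a sulfine (a thiocarbonyl oxide) to an alkyne. Partner A is `[CH2:7]=[S+:9][O-:6]`, which bears O6, C7 and S9, and partner B is `COC(=O)[C:1]#[C:3]c1ccccc1`, which bears C1 and C3. The drawing settles some things at once. C7 and O6 both hang on S9, C1 carries the ester group, and C3 carries the phenyl ring. C7 must join C1 and O6 must join C3, so two bonds form and a five-membered ring closes.

What could someone with only these structures say about the distances? The forecaster reasoned that the softer carbon end, with its larger frontier coefficient, should bond to C1 sooner. The harder oxygen end was expected to reach C3 later and from a longer distance. The forecaster argued that the pull of the ester group should favour the approach at C1, a mistaken premise, since that pull makes the far carbon, C3, the electrophilic end of the alkyne.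

And the cost of the step? The forecaster reasoned that the linear triple bond must bend at a price, and that the ester group should lower that price. It judged the sulfine a reasonably reactive dipole, and it fixed a figure for the barrier above the complex of the two partners. The forecaster expected a central transition state because the alkyne would be only partly bent and one bond would still be long.

Now the questions, one at a time. Does the path hold one climb or several? The path has a single stage, and its saddle point has a single imaginary frequency of 350i cm-1. What does that mode move? Of the stretching of the two forming bonds in the imaginary mode, C7-C1 makes up 82%.

A claim about distances needs the distances themselves. For the new carbon-carbon bond, the optimised structure has C7-C1 at 2.19 Å at the transition state; the forecast of 2.22 Å for C7-C1 is 0.03 Å longer than the calculated value and counts as a hit. The new carbon-oxygen bond comes next, and the same structure has O6-C3 at 2.41 Å; the forecast of 2.45 Å for O6-C3 is 0.04 Å longer than the calculated value and counts as a hit. What are those lengths to be measured against? The yardstick is C7-C1 at 1.52 Å at the product end of the path and O6-C3 at 1.35 Å.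

A length leaves open how much bonding exists at that distance, and that has to be asked separately. Charges are IAO charges and bond orders are Wiberg bond orders in the IAO basis, at B3LYP-D3(BJ)/def2-SVP. On that scale the saddle point has C7-C1 with a bond order of 0.33 at the transition state and O6-C3 with a bond order of 0.21. The bonds already present carry C1-C3 with a bond order of 2.32, C7-S9 with a bond order of 1.41 and S9-O6 with a bond order of 1.19. How far is that along the road to the product? C7-C1 has covered 33% of the way to its product bond order at the transition state, and O6-C3 has covered 19% of the way to its product bond order. On average the two forming bonds stand at 26% of their change in bond order. Where, then, does the saddle point stand on the path? The blind forecast that the transition state would be central does not hold: this is an early transition state.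

Which frontier pairing of the two partners is the closer one? The gap from the HOMO of partner A to the LUMO of partner B at B3LYP-D3(BJ)/def2-SVP, 5.3 eV, is larger than the gap from the HOMO of partner B to the LUMO of partner A at B3LYP-D3(BJ)/def2-SVP, 4.6 eV.

What remains is the price, and a price needs a convention: energies are given in electronic energy at ωB97M-V/def2-TZVP//B3LYP-D3(BJ)/def2-SVP in the gas phase, unless something else is named, and a barrier is counted from the complex of the two partners. Reshaping each partner into its saddle-point form can be priced on its own. The electronic distortion energy of partner A at B3LYP-D3(BJ)/def2-SVP in the gas phase, 9.3 kcal/mol, is smaller than that of partner B, 12.4 kcal/mol. Against that stands an electronic interaction energy of -13.6 kcal/mol between the two distorted partners at the transition state at B3LYP-D3(BJ)/def2-SVP in the gas phase. A first figure for the climb is a barrier of 8.2 kcal/mol in electronic energy above the separated molecules at B3LYP-D3(BJ)/def2-SVP in the gas phase. At the far end of the path lies a -51.7 kcal/mol reaction energy in electronic energy between the minima at the two ends of the path at ωB97M-V/def2-TZVP//B3LYP-D3(BJ)/def2-SVP in the gas phase. The height that all of this was asking about comes last, and the calculation gives a barrier of 24.2 kcal/mol in electronic energy above the complex of the two partners at ωB97M-V/def2-TZVP//B3LYP-D3(BJ)/def2-SVP in the gas phase. The blind forecast of 18.0 kcal/mol for the barrier in electronic energy above the complex of the two partners at ωB97M-V/def2-TZVP//B3LYP-D3(BJ)/def2-SVP in the gas phase lies 6.2 kcal/mol under the calculated value.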